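`O=C[C:9](=[CH2:2])[CH2:1][S:3][C:8]#[N:7]>>O=C[C:9]([CH2:2][N:7]=[C:8]=[S:3])=[CH2:1]`
`O=C(C(F)(F)F)[C:9](=[CH2:2])[CH2:1][S:3][C:8]#[N:7]>>O=C(C(F)(F)F)[C:9]([CH2:2][N:7]=[C:8]=[S:3])=[CH2:1]`

Read from left to right, both reactions drawn here are of one class: each is a [3,3]-sigmatropic rearrangement of an allylic cyanate or thiocyanate to an isocyanate or isothiocyanate.

One change separates the two structures: the formyl member has a hydrogen on its carbonyl carbon, and the trifluoroacetyl member has a trifluoromethyl group in that spot. Everything else is the same drawing. Each reactant is an allylic thiocyanate: C2 is doubly bonded to C9, C9 is singly bonded to C1, C1 carries S3, and S3 carries the cyano group, with C8 triple-bonded to N7. In both members N7-C2 forms and S3-C1 breaks. On the allyl part, C1-C9 rises to a double bond and C9-C2 drops to a single bond. On the other part, C8-S3 rises to a double bond and N7-C8 drops to a double bond. The reacting atoms form a ring of six atoms at the transition state. The changed group belongs to the acyl unit on C9, the middle atom of the allyl part. C9 itself gains no bond and loses none; it is next to C1, which loses S3, and to C2, which gains N7. Each product is an allylic isothiocyanate, with the chain N7, C8, S3 on C2 and with C1 as a methylene end.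

Which barrier is the lower is said only for gaps over 1.0 kcal/mol; either member's barrier starts from the reactant at its lowest located minimum; both levels use one set of geometries, optimised at B3LYP-D3(BJ)/def2-SVP; the kind of energy and the medium stay the same throughout: electronic energy, in the gas phase.

The formyl member's barrier stands at 27.1 kcal/mol and the trifluoroacetyl member's at 26.0 kcal/mol at M06-2X/def2-TZVP, a gap of 1.1 kcal/mol with the trifluoroacetyl member as the lower.

The formyl member comes to a barrier of 27.9 kcal/mol at ωB97M-V/def2-TZVP, the trifluoroacetyl member to one of 26.8 kcal/mol; the gap is 1.1 kcal/mol, and the lower barrier is the trifluoroacetyl member's.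

With the change of level the formyl member's barrier moves by +0.8 kcal/mol and the trifluoroacetyl member's by +0.8 kcal/mol: taken as the trifluoroacetyl member's barrier less the formyl member's, the gap is -1.1 kcal/mol before the change and after, the same to the tenth.

Taking the counted pairs of the class together, 206 pairs of 148 reactions, a gap moves by 0.2 kcal/mol in the median where a barrier moves by 2.4 kcal/mol (sizes alone), and by 0.3 kcal/mol or less in eight pairs of ten; where the gap is called at M06-2X/def2-TZVP, in 139 pairs, the order holds at ωB97M-V/def2-TZVP in 134, turns in none and is too close to call in 5; this pair is one of those counted.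

With a further pair of the class in view, what the gap is at M06-2X/def2-TZVP serves as the estimate at ωB97M-V/def2-TZVP, and eight of ten stay within 0.3 kcal/mol of that; a single barrier is another matter: its median move, 2.4 kcal/mol, is at least twice the gap's, 0.2 kcal/mol; these numbers are on the change of level alone, not on how true either level is.

Here the gap moves by 0.0 kcal/mol, which is within the allowance of 0.3 kcal/mol; the order of the two holds, with the trifluoroacetyl member the lower at M06-2X/def2-TZVP as at ωB97M-V/def2-TZVP.

How often such an estimate holds was counted on some computed cases of the class; for further cases it may hold less often.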